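The step as drawn: `C=[N:2]/C=[CH:1]\[C:4](=C)C>>[H]/[C-:1]=C/[N+:2](=C)[C:4](=C)C`. This step is classed by the bonds that change in it: a carbon-nitrogen bond forms and a carbon-carbon bond breaks; the other members are steps that start from one molecule, taken from two public data sets and computed anew, that share this pattern. Of a structure only the changing bonds, and which of them have an atom in common, decide on membership; 10 non-hydrogen atoms is the largest member's size.

C4-N2 forms and C4-C1 breaks: these are the two bonds a synthetic chemist has to make and break here. The reactant, `C=[N:2]/C=[CH:1]\[C:4](=C)C`, is an open chain of six carbons and one nitrogen, with no ring and no formal charge. At one end, a methylene group is doubly bonded to N2. N2 is singly bonded to a CH carbon, and that carbon is doubly bonded to C1, which carries one hydrogen. C1 is singly bonded to C4. C4 carries a methyl group and a double bond to a terminal methylene group, making it the central carbon of an isopropenyl group. The chain has three double bonds: one at N2, one at C1 and one at C4. N2 and C4 are linked through the CH carbon and C1, with no bond between them. What is new in the product, `[H]/[C-:1]=C/[N+:2](=C)[C:4](=C)C`, is the bond between C4 and N2: N2 now bears the isopropenyl group and a formal positive charge, and C1, now without C4, bears a formal negative charge.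

In this class one molecule passes through the saddle point; level, geometries and harmonic frequencies: B3LYP-D3(BJ)/def2-SVP, gas phase; both barriers count from the minimum at the reactant end of the path. A barrier with zero-point energy is the electronic barrier plus the change in the energy that vibrations retain at absolute zero. A correction of -3.0 kcal/mol leads from this step's barrier of 82.7 kcal/mol in electronic energy to 79.7 kcal/mol with zero-point energy. Counted over 250 of the class's steps, the correction has a median of -2.1 kcal/mol; the middle four fifths reach from -3.1 kcal/mol to -1.7 kcal/mol; the step told here lies inside that range. To estimate a further step of this class, take 2.1 kcal/mol off its electronic barrier and expect to be within 1.0 kcal/mol, as for at least four in five counted steps. The rule's answer for this step is 80.6 kcal/mol, the calculated barrier 79.7 kcal/mol; they part by 0.9 kcal/mol: inside the margin.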